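What can be read off the drawings before any number is asked for? In both members the alkene is `C/[CH:9]=[CH:7]\C`, with one methyl group on C7 and one on C9. Its partner is `[CH2:8]=[N:6]O` in the hydroxy member and `[CH2:8]=[N:6]C` in the methyl member. In both members C8 is a methylene carbon. The one group that varies sits on N6, an atom that itself takes a new bond. In the hydroxy member the whole step is `O[N:6]=[CH2:8].C/[CH:9]=[CH:7]\C>>C[C@@H:9]1[CH2:8][N:6](O)[C@@H:7]1C`. Two bonds form, C8-C9 and N6-C7, and the four reacting atoms make a ring of four. The bonds C7-C9 and C8-N6 each drop to a single bond in the product.

What would one expect of the swap on N6? The forecaster reasoned that a methyl group would keep the nitrogen lone pair high in energy and available for C7. It reasoned that the oxygen lone pair of the hydroxy group could spread into the double bond next to it, that this would stabilise the reactant, and that C8 would then take up the alkene carbon C9 less readily. The forecaster argued that the pull of oxygen would also make N6 a poorer partner for C7. It expected both effects to point one way, with the methyl member below the other. The forecaster judged that the margin should be moderate, since the ring is common to both.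

How high are the barriers, and by what convention? For all that comes next, the level is B3LYP-D3/TZVP in the gas phase and the energies are given in electronic energy, unless something else is named; a barrier is counted from the separate reactants, each as the data set optimised it on its own. The energies are the RGD1 data set's own, at B3LYP-D3/TZVP; the set assigned each saddle point to its reaction with a trained classifier and reports no path followed from any of them at a DFT level; bond orders and charges are ours, at B3LYP-D3(BJ)/def2-SVP on the data set's geometries. On the two barriers side by side: the blind forecast that the methyl member would have the lower barrier holds: the barrier in electronic energy at B3LYP-D3/TZVP in the gas phase (above the separate reactants, each as the data set optimised it on its own) for the hydroxy member, 69.7 kcal/mol, is higher than that for the methyl member, 68.1 kcal/mol. The calculation gives the difference directly: the barrier in electronic energy at B3LYP-D3/TZVP in the gas phase (above the separate reactants, each as the data set optimised it on its own) of the hydroxy member lies 1.6 kcal/mol above that of the methyl member. On the size of that gap: the blind forecast of 2.5 kcal/mol for the gap by which the methyl member would lie below the other, both barriers taken in electronic energy at B3LYP-D3/TZVP in the gas phase (above the separate reactants, each as the data set optimised it on its own), came out 0.9 kcal/mol too large, which counts as a hit.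

What has to be known about the two saddle points? A yardstick comes in here: bond orders are Wiberg bond orders in the IAO basis, at B3LYP-D3(BJ)/def2-SVP on the data set's geometries. The varied group stands on N6. The bond to ask about is the one that N6 makes to C7, and the calculation finds that the share of its change in bond order that N6-C7 has made at the transition state of the methyl member, 32%, is larger than the share of its change in bond order that C7-N6 has made at the transition state of the hydroxy member, 26%. Next comes the carbon-carbon bond at the other side of the ring, where the share of its change in bond order that C8-C9 has made at the transition state of the methyl member, 44%, and the share of its change in bond order that C9-C8 has made at the transition state of the hydroxy member, 45%, are about the same. For the two forming bonds averaged, the mean share of their change in bond order that the two forming bonds have made at the transition state of the methyl member, 38%, and that at the transition state of the hydroxy member, 35%, are about the same. As to position, the transition state is early in both members. How evenly do the bonds change in each picture? The calculation finds that the synchronicity at the transition state of the hydroxy member, 0.73, is smaller than that at the transition state of the methyl member, 0.84. What remains is the product side, and there the reaction energy in electronic energy at B3LYP-D3/TZVP in the gas phase (between the molecules of the two sides, each as the data set optimised it on its own) for the methyl member, -11.2 kcal/mol, is lower than that for the hydroxy member, -6.8 kcal/mol.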